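The bonds to be made and broken in `CC(C)(C)O[C:6]1=[CH:2][C@H:4](C)[N:8]=[N:3][CH2:7]1>>CC(C)(C)O[C:6](/[CH:2]=[CH:4]\C)=[CH2:7].[N:3]#[N:8]` are these: C4-N8 and C7-N3 break, and no pair of atoms that starts apart ends up joined. The reactant is a six-membered ring with two nitrogen atoms side by side and one carbon-carbon double bond. N8 and N3 are joined by a double bond; N8 is bonded on to C4 and N3 on to C7. C4 is a stereocentre bearing a methyl group and one hydrogen, and it is joined to C2, which bears one hydrogen. C7 is a methylene carbon next to C6, and C6 carries a tert-butoxy group through its oxygen and the double bond to C2. In the reaction C2-C6 drops to a single bond, C4-C2 rises to a double bond, drawn in the (Z) form, and C6-C7 rises to a double bond. N3-N8 rises to a triple bond, and the two nitrogen atoms leave as dinitrogen. The other product is an open-chain diene, in which C7 is now a terminal methylene group and C4 is no longer a stereocentre.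

48 reactions that we have computed ourselves make up a card (a summary in numbers, counted over reactions of one class) of this reaction's class: each is, as drawn, a retro-Diels-Alder loss of dinitrogen from a 3,6-dihydropyridazine to a diene; all of them start from a 3,6-dihydropyridazine with groups beside nitrogen and on the double bond; for each the path counted is the one that forms the new stereogenic double bond in the (Z) form. The setting: electronic energy, ωB97M-V/def2-TZVP//B3LYP-D3(BJ)/def2-SVP, the gas phase; a barrier is measured from the minimum at the reactant end of the path. The card's median barrier is 14.0 kcal/mol, and eight of ten of its barriers lie between 11.0 kcal/mol and 16.7 kcal/mol. How far the median of the others carries as an estimate, the members show: left out in turn and given it, they are missed by 2.1 kcal/mol on the mean; for 40% of them it lies within two kcal/mol. For this reaction the estimate, the median of the other members, is 14.0 kcal/mol. 16.0 kcal/mol is the barrier from this reaction's own calculation. Among the card's barriers this one lies inside the span that holds eight of ten. The estimate came out 2.0 kcal/mol too low, a miss about as large as the card's mean error of 2.1 kcal/mol. For the two breaking bonds the card keeps two counts: one of the shorter and one of the longer in each reaction; at the saddle point, for the shorter breaking bond (C4-N8 here) eight of ten of the card's reactions have 1.71 Å to 1.84 Å, the card estimates 1.80 Å, and the calculation gives 1.82 Å; for the longer breaking bond (C7-N3 here) eight of ten of the card's reactions have 1.85 Å to 1.97 Å, the card estimates 1.88 Å, and the calculation gives 1.89 Å.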